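`C/[C:6]([C:1](N)=[O:4])=[CH:5]\O`

The ring of atoms in which the bonds change, four atoms at the saddle point, is C1, O4, C5 and C6 of the reaction `C/[C:6]([C:1](N)=[O:4])=[CH:5]\O>>C[C:6]1=[C:1](N)[O:4][CH:5]1O`. In this step, as in every member of its class, a carbon-oxygen bond forms, a carbon-carbon single bond becomes a double bond, a carbon-carbon double bond becomes a single bond and a carbon-oxygen double bond becomes a single bond; the members are steps that start from one molecule, all from a public data set and recomputed here. The sorting looks at the changing bonds and at which of them share an atom, at nothing beyond in the molecule; the members hold up to 8 non-hydrogen atoms. The reactant is an open-chain primary amide with no ring, and its carbon backbone is C1, C6 and C5. C1 is the amide carbon: it carries the amino group and, by a double bond, the carbonyl oxygen O4. C6 carries a methyl group and is joined to C5 by a double bond. C5 carries one hydrogen and a hydroxyl group, and with that hydroxyl group the C6-C5 unit is an enol. The carbonyl oxygen and the enol carbon are the two ends of the new bond: C5-O4 forms. C6-C5 drops to a single bond, C1-C6 rises to a double bond and C1-O4 drops to a single bond. The product `C[C:6]1=[C:1](N)[O:4][CH:5]1O` is a four-membered ring of one oxygen and three carbons, and amide and enol are both gone. C1 now bears the amino group and O4 and is doubly bonded to C6, which bears the methyl group; C5 bears O4, the hydroxyl group and one hydrogen, all on single bonds. The two barriers are taken from the minimum at the reactant end of the path; one level serves throughout, B3LYP-D3(BJ)/def2-SVP in the gas phase, for geometries and harmonic frequencies too; in this class one molecule passes through the saddle point. A barrier with zero-point energy is the electronic barrier plus the change in the energy that vibrations retain at absolute zero. This step's barrier goes from 45.4 kcal/mol in electronic energy to 44.7 kcal/mol with zero-point energy: by -0.7 kcal/mol. 108 steps counted for the class: a median correction of -0.9 kcal/mol, four in five between -1.6 kcal/mol and -0.3 kcal/mol; this step's correction lies inside that range. An estimate for a further step of the class: its electronic barrier with 0.9 kcal/mol taken off, give or take 0.7 kcal/mol; at least four counted steps in five bear that out. Checked on this step itself: 44.5 kcal/mol from the rule, 44.7 kcal/mol from the calculation, a distance of 0.2 kcal/mol, inside the margin.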